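I read the drawing first. The step for the methoxymethyl member is `COC[NH2+:6][BH3-:4].COC[C:1](C)=[O:2]>>COC[NH:6][BH2:4].COC[C@@H:1](C)[OH:2]`. N6 carries the methoxymethyl group, and it also holds H6 and B4. B4 holds H4, and the ketone has C1 double-bonded to O2. The second member swaps that one group: `[BH3-:4][NH2+:6]C1CC1` has a cyclopropyl group on N6 and meets the same ketone, `COC[C:1](C)=[O:2]`. Two bonds break, H6-N6 and B4-H4. Two bonds form, H6-O2 and H4-C1. C1-O2 drops to a single bond. I commit to the location of the change: it stands on N6, an atom that loses a bond, and B4 is its direct neighbour.

Now I bring in a blind forecaster who saw these structures. The forecaster thought the hydride transfer would be the demanding event. It reasoned that a cyclopropyl group on nitrogen would be a mild donor and would leave the hydride activated. The forecaster argued that the ether oxygen of the methoxymethyl group would drain density from nitrogen and boron, so the hydride would be less willing to leave. The same pull should ease the proton transfer slightly, but the forecaster judged that gain to be the smaller one. The forecaster expected the cyclopropyl member to have the lower barrier, with the methoxymethyl member above it through weakened hydride donation.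

Energies are given in electronic energy at ωB97M-V/def2-TZVP//B3LYP-D3(BJ)/def2-SVP in the gas phase and a barrier is counted from the separated molecules, unless something else is named. The blind forecast that the cyclopropyl member would have the lower barrier holds: the barrier in electronic energy above the separated molecules at ωB97M-V/def2-TZVP//B3LYP-D3(BJ)/def2-SVP in the gas phase for the methoxymethyl member, 8.3 kcal/mol, is higher than that for the cyclopropyl member, 5.9 kcal/mol. On the size of the gap, the blind forecast of 1.5 kcal/mol for the gap by which the cyclopropyl member would lie below the other, both barriers taken in electronic energy above the separated molecules at ωB97M-V/def2-TZVP//B3LYP-D3(BJ)/def2-SVP in the gas phase, came out 0.9 kcal/mol too small, which counts as a hit. Going from the methoxymethyl group to the cyclopropyl group at N6, the barrier in electronic energy above the separated molecules at ωB97M-V/def2-TZVP//B3LYP-D3(BJ)/def2-SVP in the gas phase of the cyclopropyl member lies 2.4 kcal/mol below that of the methoxymethyl member.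

I turn to the transition states. Charges are IAO charges and bond orders are Wiberg bond orders in the IAO basis, at B3LYP-D3(BJ)/def2-SVP. The transition state is early in both members.

I start at N6, where the group stands, with the two bonds of the proton, H6-N6 and H6-O2. H6-O2 and H6-N6 are about equally far along at the transition state of the methoxymethyl member, and at the transition state of the cyclopropyl member, H6-O2 and H6-N6 are about equally far along. Then come the two bonds of the hydride, B4-H4 and H4-C1. B4-H4 and H4-C1 are about equally far along at the transition state of the methoxymethyl member, and at the transition state of the cyclopropyl member, B4-H4 and H4-C1 are about equally far along. I stay with the cyclopropyl member and cross between the two pairs. There, at the transition state of the cyclopropyl member, B4-H4 is further along than H6-N6, and H4-C1 is further along than H6-N6 at the transition state of the cyclopropyl member. At the transition state of the cyclopropyl member, H6-O2 is less advanced than B4-H4.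

Next I lay the members side by side. The two members are about the same in the share of its change in bond order that H6-O2 has made, the share of its change in bond order that H4-C1 has made, the share of its change in bond order that H6-N6 has made, the share of its change in bond order that B4-H4 has made, the charge on H6, the charge on H4 and the charge on C1, all at the transition state.

I move on to the two neighbouring atoms that bear the change. At nitrogen, the charge on N6 at the transition state of the methoxymethyl member, -0.33 e, is more negative than that at the transition state of the cyclopropyl member, -0.30 e. At boron, the charge on B4 at the transition state of the methoxymethyl member, -0.20 e, is more negative than that at the transition state of the cyclopropyl member, -0.17 e. On the ketone side I find O2 with a charge of -0.55 e at the transition state of the methoxymethyl member and O2 with a charge of -0.57 e at the transition state of the cyclopropyl member.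

Where does the step end? The reaction energy in electronic energy between the separate, relaxed molecules of the two sides at ωB97M-V/def2-TZVP//B3LYP-D3(BJ)/def2-SVP in the gas phase for the methoxymethyl member, -22.4 kcal/mol, and that for the cyclopropyl member, -22.1 kcal/mol, are about the same.

Last I look at the barriers once more, and the barrier in electronic energy above the separated molecules at B3LYP-D3(BJ)/def2-SVP in the gas phase for the cyclopropyl member, -1.1 kcal/mol, is lower than that for the methoxymethyl member, 1.9 kcal/mol.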